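In `CC(C)(C)/[N:4]=[N+:7](/C)[O-:5]` a tert-butyl group sits on N4, while N7 carries a methyl group and O5. In `FC(F)(F)[C:1]#[CH:9]` a trifluoromethyl group sits on C1, and C9 carries a hydrogen. The step as drawn is `CC(C)(C)/[N:4]=[N+:7](/C)[O-:5].FC(F)(F)[C:1]#[CH:9]>>CC(C)(C)[N:4]1[N:7](C)[O:5][CH:9]=[C:1]1C(F)(F)F`.

The step drawn here, read from left to right, is a 1,3-dipolar cycloaddition of an azoxy compound to an alkyne.

Which bonds change? N4-C1 and O5-C9 form as new bonds in the same step. C1-C9 drops to a double bond, and N4-N7 drops to a single bond. At the transition state the reacting atoms form a ring of five atoms.

How hard should this be? The forecaster reasoned that the azoxy group would be a reluctant dipole. It would have to bend and give up its nitrogen-nitrogen double bond on the way to the transition state. The tert-butyl group on N4 should add a further cost at a forming bond. The forecaster thought that the trifluoromethyl group would polarize the alkyne and help the oxygen end of the dipole. The forecaster judged the costs to outweigh that help.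

And how much energy should the step release? The forecaster reasoned that two new bonds in place of two pi bonds would release energy. It expected the weak nitrogen-oxygen and nitrogen-nitrogen single bonds of the ring to give some of that back. The tert-butyl and methyl groups on neighbouring ring nitrogens should cost a further share.

What follows is electronic energy at ωB97M-V/def2-TZVP on geometries from B3LYP-D3(BJ)/def2-SVP in the gas phase wherever nothing else is named, with each barrier counted from the separated molecules.

How high is the climb? The calculation gives a barrier of 24.4 kcal/mol in electronic energy above the separated molecules at ωB97M-V/def2-TZVP//B3LYP-D3(BJ)/def2-SVP in the gas phase. The blind forecast of 26.0 kcal/mol for the barrier in electronic energy above the separated molecules at ωB97M-V/def2-TZVP//B3LYP-D3(BJ)/def2-SVP in the gas phase came out 1.6 kcal/mol too high, which counts as a hit.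

Where else can the count start? The calculation also arrives at a barrier of 29.7 kcal/mol in electronic energy above the complex of the two partners at ωB97M-V/def2-TZVP//B3LYP-D3(BJ)/def2-SVP in the gas phase.

How far apart do the two zeros lie? Counted from the complex of the two partners the barrier in electronic energy at B3LYP-D3(BJ)/def2-SVP in the gas phase is 7.9 kcal/mol higher than counted from the separated molecules. Keep basis-set superposition in mind: with a double-zeta basis, partners that sit close use each other's basis functions, so the complex and the saddle point both come out a few kcal/mol too low relative to the separated molecules.

What do other levels make of the same structures? Keeping the structures of the saddle point and of the minima on both sides as B3LYP-D3(BJ)/def2-SVP gave them, the barrier in electronic energy above the separated molecules in the gas phase is 18.4 kcal/mol at B3LYP-D3(BJ)/def2-SVP, 23.1 kcal/mol at PBE0-D3(BJ)/def2-TZVP, 27.5 kcal/mol at ωB97X-D/def2-TZVP and 24.4 kcal/mol at ωB97M-V/def2-TZVP. Two shifts against the geometry's own level complete the comparison. In electronic energy in the gas phase, the change from B3LYP-D3(BJ)/def2-SVP to PBE0-D3(BJ)/def2-TZVP//B3LYP-D3(BJ)/def2-SVP raises the barrier, counted from the separated molecules, by 4.8 kcal/mol. Likewise, in electronic energy in the gas phase, the change from B3LYP-D3(BJ)/def2-SVP to ωB97X-D/def2-TZVP//B3LYP-D3(BJ)/def2-SVP raises the barrier, counted from the separated molecules, by 9.1 kcal/mol.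

Where does the step lead? The step carries a reaction energy of -40.5 kcal/mol in electronic energy between the separate, relaxed molecules of the two sides at ωB97M-V/def2-TZVP//B3LYP-D3(BJ)/def2-SVP in the gas phase. The path ends at a reaction energy of -35.1 kcal/mol in electronic energy between the minima at the two ends of the path at ωB97M-V/def2-TZVP//B3LYP-D3(BJ)/def2-SVP in the gas phase. The geometry's own level has a reaction energy of -33.8 kcal/mol in electronic energy between the minima at the two ends of the path at B3LYP-D3(BJ)/def2-SVP in the gas phase. On the energy of the whole step, the blind forecast of -30.0 kcal/mol for the reaction energy in electronic energy between the separate, relaxed molecules of the two sides at ωB97M-V/def2-TZVP//B3LYP-D3(BJ)/def2-SVP in the gas phase came out 10.5 kcal/mol too high.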